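The forecaster could see the two drawn structures, the list of bonds that change, and the method to be used. It could see no energy, no distance and no geometry of the saddle point.

The starting material is `C/[C:1]([C:3](N)=[O:7])=[CH:8]\O`. C1 carries a methyl group and sits between two arms. One arm is the amide carbon C3, which bears the amino group and the carbonyl oxygen O7. The other arm is C8, which bears a hydroxyl group. The product is `C[C:1]1=[C:3](N)[O:7][C@@H:8]1O`. In it O7 is tied to C8, so a ring of four atoms is made from C1, C3, O7 and C8. C8-O7 forms, and nothing is cut. C1-C8 drops to a single bond. C3-C1 rises to a double bond. C3-O7 drops to a single bond. The amino group, the hydroxyl group and the methyl group stay where they were.

The forecaster reasoned that this is a ring closure of a chain of four atoms onto itself. It expected the small ring to be costly, and it expected the starting material to give up the stabilisation of its conjugated amide and enol. The forecaster concluded that the product should lie above the reactant in energy. From that it inferred that the saddle point should look like the product, that is, that the transition state would be late. The forecaster pictured the new carbon-oxygen bond as already largely made there, and it expected a distance still beyond the final ring bond. The forecaster judged that the three substituents would shift the energy only slightly. It expected a large barrier for a closure of this kind.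

Now to the calculation, beginning with the geometry. On the course of the reaction, the path runs in one stage. The saddle point has a single imaginary frequency of 365i cm-1, and its reacting atoms form a ring of four. The calculation gives C8-O7 measuring 1.93 Å at the transition state, against C8-O7 measuring 1.51 Å at the product end of the path.

How far along are the bonds at that point? A word on terms: by bond order is meant the Wiberg bond order in the IAO basis, by charge the IAO charge, at B3LYP-D3(BJ)/def2-SVP. The calculation gives C8-O7 with a bond order of 0.46 at the transition state, and C8-O7 has made 54% of its change in bond order. The other ring bonds appear as C1-C8 with a bond order of 1.14, C3-C1 with a bond order of 1.38 and C3-O7 with a bond order of 1.26. For the charges at the two atoms that join, the calculation gives 0.11 e on C8 at the reactant end of the path and 0.27 e on C8 at the transition state. The oxygen carries -0.51 e on O7 at the reactant end of the path and -0.51 e on O7 at the transition state.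

Then the energies, with the convention stated once: unless something else is named, an energy here is an electronic energy at ωB97M-V/def2-TZVP on geometries from B3LYP-D3(BJ)/def2-SVP in the gas phase, and a barrier is counted from the minimum at the reactant end of the path. The calculation gives a barrier of 44.2 kcal/mol in electronic energy above the minimum at the reactant end of the path at ωB97M-V/def2-TZVP//B3LYP-D3(BJ)/def2-SVP in the gas phase. For the step as a whole it gives a reaction energy of 33.0 kcal/mol in electronic energy between the minima at the two ends of the path at ωB97M-V/def2-TZVP//B3LYP-D3(BJ)/def2-SVP in the gas phase.

That leaves the three guesses, taken one at a time. On the distance, the blind forecast of 1.90 Å for C8-O7 at the transition state came out 0.03 Å too short, which counts as a hit. On the place of the saddle point along the path, the blind forecast that the transition state would be late does not hold: the transition state is central. On the height of the climb, the blind forecast of 45.0 kcal/mol for the barrier in electronic energy above the minimum at the reactant end of the path at ωB97M-V/def2-TZVP//B3LYP-D3(BJ)/def2-SVP in the gas phase came out 0.8 kcal/mol too high, which counts as a hit.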